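You have two aryl groups on a single carbon, a methylene group right beside that carbon and a carbonyl group next to the methylene, all drawn here: `O=[C:8]1[CH2:9][C@:5](c2ccccc2)(c2ccccc2F)[O:2]1>>O=[C:8]=[O:2].Fc1ccccc1[C:5](c1ccccc1)=[CH2:9]`. The step drawn here, read from left to right, is a loss of carbon dioxide from a beta-lactone ([2+2] cycloreversion to an alkene).

What does the left-hand side hold? One molecule, built on a four-membered ring of C5, C9, C8 and O2. Which atom carries what? C5 bears four different partners: the ring oxygen O2, the methylene carbon C9, a plain phenyl ring, and a phenyl ring with fluorine at the ortho position. That makes C5 a stereocentre, drawn with one defined configuration. C9 carries two hydrogens and links C5 to C8. C8 is the carbonyl carbon, with a double bond to an oxygen outside the ring and single bonds to C9 and O2. O2 is joined to C8 on one side and to C5 on the other, so the ester group of the molecule is closed into the ring.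

Now, which bonds change? Two bonds break, C9-C8 and C5-O2, and they lie opposite each other in the ring. The two remaining ring bonds each gain an order: C9-C5 rises to a double bond, and O2-C8 rises to a double bond. The fluorine and the bonds within the two aryl rings stand the same on both sides of the arrow.

And what is new on the right? The ring has gone and two molecules stand in its place: carbon dioxide, where C8 now bears two double bonds to oxygen, and an alkene with a new double bond between C5 and C9, where C5 holds both aryl groups and is a stereocentre no longer.

In this class one molecule passes through the saddle point; level, geometries and harmonic frequencies: B3LYP-D3(BJ)/def2-SVP; an ideal gas, 298.15 K, 1 atm; barriers count from the reactant at its lowest located minimum. From electronic to Gibbs free energy a barrier adds three changes: zero-point energy, thermal enthalpy, and entropy times minus the temperature. This reaction's barrier: 29.7 kcal/mol in electronic energy, 27.2 kcal/mol in free energy; the correction is -2.5 kcal/mol. The entropy term alone comes to -0.8 kcal/mol: a single molecule keeps its translation and nearly all its rotation on the way to the saddle point. 170 reactions of the class are counted: their median correction is -2.9 kcal/mol, and four of five run from -3.4 kcal/mol to -2.3 kcal/mol; here it lies inside that range. For a further reaction of the class: its electronic barrier less 2.9 kcal/mol, margin 0.6 kcal/mol: enough in at least four of five counted reactions. For this reaction the median correction gives 26.8 kcal/mol, the computed barrier 27.2 kcal/mol: a gap of 0.4 kcal/mol, inside the margin. With the geometries unchanged, a better level, ωB97M-V/def2-TZVP, gives this step an electronic barrier of 36.8 kcal/mol.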